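Start with what the forecaster could see: the two structures, the bonds that change, the level and the medium, and no number of the calculation. You get the same view, so here is the step as drawn: `C[C:3](C)=[S+:6][O-:8].C[C:4]#[C:1]c1ccc(Br)cc1>>C[C:3]1(C)[S:6][O:8][C:1](c2ccc(Br)cc2)=[C:4]1C`.

As drawn, from left to right, this step is a 1,3-dipolar cycloaddition of a sulfine (a thiocarbonyl oxide) to an alkyne.

Partner A is `C[C:3](C)=[S+:6][O-:8]`, which bears C3, S6 and O8, and partner B is `C[C:4]#[C:1]c1ccc(Br)cc1`, which bears C1 and C4.

What can you read off the drawing? C3 bears two methyl groups and a double bond to S6, and S6 carries O8, with a formal positive charge on sulfur and a formal negative charge on oxygen. C1 bears the bromophenyl group and C4 bears a methyl group. Two bonds form, C3-C4 and O8-C1. C3-S6 drops to a single bond, and C4-C1 is drawn triple on the left and double on the right. The ring in the product has five atoms: C3, S6, O8, C1 and C4.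

So what would you guess from that alone? The forecaster reasoned that the bromophenyl group would stabilize radical or anionic character at C1. It expected C3-C4, the bond that creates such character, to run ahead of O8-C1. The forecaster argued that the oxygen would close onto C1 later. The methyl groups on C3 and C4 should keep C3-C4 from getting very short, and the gap between the two bonds should stay moderate.

And the height of the barrier? The forecaster judged sulfines to be only moderately reactive dipoles. It thought alkynes poorer partners than alkenes, with a triple bond that would have to bend. The cost of organizing the two partners should add to the electronic barrier as well. Last, the forecaster reasoned that a considerably exergonic step with long bonds and a partly bent alkyne should have a central transition state.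

Now to the calculation, and first to the geometry. The saddle point carries a single imaginary frequency of 388i cm-1. There you find C3-C4 at 2.16 Å at the transition state.

The forecast of 2.15 Å for C3-C4 is 0.01 Å shorter than the calculated value and counts as a hit.

For the other forming bond, the optimised structure has O8-C1 at 2.30 Å.

The forecast of 2.45 Å for O8-C1 is 0.15 Å longer than the calculated value and counts as a hit.

How long are these bonds once the ring has closed? The computed structure has C3-C4 at 1.53 Å at the product end of the path and O8-C1 at 1.37 Å.

What does all this cost? The level is ωB97M-V/def2-TZVP//B3LYP-D3(BJ)/def2-SVP in the gas phase and the energies are given in free energy (low modes after Grimme, 1 M), unless something else is named; a barrier is counted from the complex of the two partners. Over the whole step you have a reaction energy of -32.7 kcal/mol in free energy (low modes after Grimme, 1 M) between the minima at the two ends of the path at ωB97M-V/def2-TZVP//B3LYP-D3(BJ)/def2-SVP in the gas phase. Now the climb itself: with the saddle point and the minima on both sides kept as optimised at B3LYP-D3(BJ)/def2-SVP, the barrier in free energy (low modes after Grimme, 1 M) above the complex of the two partners in the gas phase comes to 27.6 kcal/mol at B3LYP-D3(BJ)/def2-SVP, 29.5 kcal/mol at M06-2X/6-31G(d), 30.7 kcal/mol at PBE0-D3(BJ)/def2-TZVP, 36.6 kcal/mol at ωB97X-D/def2-TZVP and 34.1 kcal/mol at ωB97M-V/def2-TZVP.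

The blind forecast of 28.0 kcal/mol for the barrier in free energy (low modes after Grimme, 1 M) above the complex of the two partners at ωB97M-V/def2-TZVP//B3LYP-D3(BJ)/def2-SVP in the gas phase lies 6.1 kcal/mol under the calculated value.

Where on the path does the saddle point sit, then? By bond order is meant the Wiberg bond order in the IAO basis, by charge the IAO charge, at B3LYP-D3(BJ)/def2-SVP. You read a C3-C4 bond order of 0.38 at the transition state and an O8-C1 bond order of 0.23. C3-C4 has made 39% of its change in bond order, and O8-C1 has made 22% of its change in bond order. The two forming bonds have made 30% of their change in bond order on average.

The blind forecast that the transition state would be central does not hold: the saddle point is early.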